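`CC(C)[C:8](/[CH:6]=[CH:1]\[CH:4]=[CH2:2])=[C:5]=O`

Can you walk me through what changes in this molecule, and what the calculation says about the step?

Gladly, and we begin with the groups at the reacting atoms as drawn: C5 is the ketene carbon and carries the oxygen, C2 is a methylene end, and the isopropyl group stands on C8, the atom next to C5. Here is the step: `CC(C)[C:8](/[CH:6]=[CH:1]\[CH:4]=[CH2:2])=[C:5]=O>>CC(C)[C:8]1=[CH:6][CH:1]=[CH:4][CH2:2][C:5]1=O`.

As drawn, from left to right, this step is a six-electron ring closure of a dienylketene to a cyclohexa-2,4-dienone.

On the left stands an open chain, a ketene whose C8 carries a diene arm running through C6, C1 and C4 to C2. The double bond C6-C1 is drawn cis, with C8 and C4 on the same side of it. On the right stands a ring of six carbons with C5 as its carbonyl carbon, flanked by C8 and C2.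

C5-C2 is the new bond, and it closes the ring. No pair of atoms loses its bond outright. C5-C8 drops to a single bond, C6-C1 drops to a single bond, and C4-C2 drops to a single bond. C8-C6 rises to a double bond, and C1-C4 rises to a double bond.

For both reaction energies the reactant side's energy is taken off the product side's: a difference between the reactant and the product, each at its lowest located minimum; the geometries, the harmonic frequencies and the energies all come from one level, B3LYP-D3(BJ)/def2-SVP in the gas phase; in this class one molecule becomes another; free energies are for ideal gases at 298.15 K, each species at 1 atm. This step's reaction energy: -29.6 kcal/mol in electronic energy, -25.9 kcal/mol in free energy; the correction is +3.7 kcal/mol. Of this correction +1.1 kcal/mol is zero-point energy and thermal enthalpy and +2.6 kcal/mol the entropy term. For the 14,077 computed steps of whatever class in which one molecule becomes another, the largest with 26 non-hydrogen atoms, the middle one of the corrections is 0.0 kcal/mol; four in five stay between -1.7 kcal/mol and +2.8 kcal/mol; a step of an unknown class can go by its electronic reaction energy alone, give or take 2.8 kcal/mol. Among 127 counted steps of this class the median correction is +3.4 kcal/mol; +2.6 kcal/mol to +4.3 kcal/mol holds four in five; this step's own correction lies inside that range. For a further step of the class: add 3.4 kcal/mol to its electronic reaction energy to obtain the one in free energy; margin 0.9 kcal/mol, that range's farthest reach from its median; the margins told here describe the correction's spread, not the reaction energy's accuracy. This step by the coarser rule: -29.6 kcal/mol unchanged, against -25.9 kcal/mol from the calculation, a gap of 3.7 kcal/mol, outside that rule's margin of 2.8 kcal/mol. The class's rule, worked likewise: -29.6 kcal/mol plus 3.4 kcal/mol gives -26.2 kcal/mol, 0.3 kcal/mol from the computed -25.9 kcal/mol, inside the class's margin of 0.9 kcal/mol; of the two the class's rule lands nearer.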